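Note to self, start from the drawing: `C[C:3]#[C:7][CH2:6][N@@+:4](C)(c1cccc(Cl)c1)[O-:8]>>C[C:3](=[C:7]=[CH2:6])[O:8][N:4](C)c1cccc(Cl)c1`. N4 carries a formal plus charge and four groups: a methyl group, an aryl ring with chlorine in the meta position, O8 with its formal minus charge, and the methylene carbon C6. C6 is joined to the alkyne carbon C7. The other alkyne carbon, C3, carries a methyl group.

The step drawn here, read from left to right, is a [2,3] shift of propargylamine N-oxides to O-allenyl hydroxylamines.

Comparing the two sides of the drawing: C3-O8 forms and C6-N4 breaks. C3-C7 goes from a triple bond to a double bond, and C7-C6 rises to a double bond. N4 keeps O8, its methyl group and the ring, and loses its formal charge, as does O8.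

So the open questions are these. How far apart are C3 and O8 at the saddle point, and how stretched is C6-N4 there? Which of the two bonds has moved further? Where between reactant and product does the saddle point lie? Which atoms take up charge on the way? How high is the climb?

Geometry comes next. The optimised saddle point has 2.64 Å for C3-O8 and 1.98 Å for C6-N4 at the transition state. For comparison, the ends of the path carry a C6-N4 distance of 1.54 Å at the reactant end of the path and a C3-O8 distance of 1.40 Å at the product end of the path.

Before reading bond changes, a definition for later: by bond order is meant the Wiberg bond order in the IAO basis, by charge the IAO charge, at B3LYP-D3(BJ)/def2-SVP. The two bonds in question stand at a C3-O8 bond order of 0.10 at the transition state and a C6-N4 bond order of 0.48. In terms of progress, C3-O8 has covered 9% of the way to its product bond order, and C6-N4 has covered 45% of the way to its product bond order. Ranking the two, at the transition state, C3-O8 is less advanced than C6-N4. Across the pair, the two forming and breaking bonds have made 27% of their change in bond order on average at the transition state, and the saddle point is early. The carbon chain in between has a C7-C6 bond order of 1.26 at the transition state and a C3-C7 bond order of 2.59.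

What about the charges? O8 has a charge of -0.69 e on O8 at the reactant end of the path and a charge of -0.54 e on O8 at the transition state. C6 has a charge of -0.16 e on C6 at the reactant end of the path and a charge of -0.25 e on C6 at the transition state.

What moves in the mode that crosses the saddle point? The calculation finds a single imaginary frequency of 69i cm-1, and C3-O8 makes up 64% of the stretching of the two forming and breaking bonds in the imaginary mode.

Now the energies. For everything here, the level is ωB97M-V/def2-TZVP//B3LYP-D3(BJ)/def2-SVP in the gas phase, the energies are given in free energy (low modes after Grimme, 1 atm) and a barrier is counted from the reactant at its lowest located minimum, unless something else is named. The calculation gives a 17.9 kcal/mol barrier at ωB97M-V/def2-TZVP//B3LYP-D3(BJ)/def2-SVP in the gas phase, in free energy (low modes after Grimme, 1 atm), above the reactant at its lowest located minimum. The computed step ends with a -19.2 kcal/mol reaction energy at ωB97M-V/def2-TZVP//B3LYP-D3(BJ)/def2-SVP in the gas phase, in free energy (low modes after Grimme, 1 atm), between the reactant and the product, each at its lowest located minimum.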